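`C[C@H:6]1[CH:8]=[C:5](c2ccc(Br)cc2)[CH2:4][C:9]1=[O:3]>>C/[CH:6]=[CH:8]\[C:5](c1ccc(Br)cc1)=[CH2:4].[C-:9]#[O+:3]`

`C[C@@H:6]1[CH:8]=[C:5](C(F)(F)F)[CH2:4][C:9]1=[O:3]>>C/[CH:6]=[CH:8]\[C:5](C(F)(F)F)=[CH2:4].[C-:9]#[O+:3]`

Taken from left to right as drawn, each of the two reactions is a cheletropic loss of carbon monoxide from a cyclic ketone to a diene.

The single change between the two structures is the group on C5: a 4-bromophenyl group in the 4-bromophenyl member, a trifluoromethyl group in the trifluoromethyl member. The left-hand side of each reaction is one molecule, a five-membered cyclic ketone. Its ring runs from C9 through C6, C8, C5 and C4 back to C9, with O3 on C9 and a methyl group on C6. The right-hand side holds two molecules: an open-chain diene and carbon monoxide. The bonds C6-C9 and C4-C9 break, so the ring is opened and C9 has O3 as its sole neighbour. C6-C8 rises to a double bond, as does C5-C4, while C8-C5 drops to a single bond. C9-O3, drawn double on the left-hand side, is drawn triple on the right-hand side. The changed group sits on C5 on both sides: an atom whose bonds to C8 and C4 change order, next to C4, one end of a broken bond. On the left-hand side C5 is a ring atom double-bonded to C8; on the right-hand side it is an inner atom of the diene, double-bonded to C4.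

The four reaction energies are electronic energies, computed for the gas phase; the same structures, those optimised at B3LYP-D3(BJ)/def2-SVP, are used at both levels; for both members the reaction energy is taken between the separate, relaxed molecules of the two sides, right-hand side less left-hand side; reaction energies are ranked with their signs, the more negative being the lower, and not ranked at 1.0 kcal/mol or less apart. At B3LYP-D3(BJ)/def2-SVP the 4-bromophenyl member shows a reaction energy of 32.5 kcal/mol, the trifluoromethyl member one of 31.3 kcal/mol; the trifluoromethyl member's reaction energy is the lower of the two, by 1.2 kcal/mol. For the reaction energy at ωB97M-V/def2-TZVP the calculation returns 27.1 kcal/mol for the 4-bromophenyl member and 26.4 kcal/mol for the trifluoromethyl member: too close to call, the difference being 0.7 kcal/mol. The difference, the trifluoromethyl member's reaction energy less the 4-bromophenyl member's, is what a formal exchange would cost or give: the trifluoromethyl member's reaction forwards together with the 4-bromophenyl member's backwards. The shifts from B3LYP-D3(BJ)/def2-SVP to ωB97M-V/def2-TZVP are -5.4 kcal/mol (the 4-bromophenyl member) and -4.9 kcal/mol (the trifluoromethyl member); the difference reads -1.2 kcal/mol at B3LYP-D3(BJ)/def2-SVP and -0.7 kcal/mol at ωB97M-V/def2-TZVP and so changes by 0.5 kcal/mol. The count for this class covers 320 pairs built from 264 reactions: one reaction energy shifts by 4.5 kcal/mol and a pair's difference by 0.5 kcal/mol (median sizes); in eight pairs out of ten the difference changes by 1.1 kcal/mol at most; for the 192 pairs that can be ranked at B3LYP-D3(BJ)/def2-SVP, the ranking at ωB97M-V/def2-TZVP is the same in 148, reversed in none and too close to call in 44; the pairs counted for the class include this pair. For one more pair from the class, take the difference at ωB97M-V/def2-TZVP to be its value at B3LYP-D3(BJ)/def2-SVP: within 1.1 kcal/mol of that value eight times out of ten; in 148 of the 192 ranked pairs the lower member stays the same; single reaction energies are shifted at least twice as much, 4.5 kcal/mol against 0.5 kcal/mol in the median; agreement between the two settings is counted; the accuracy of either level is a separate matter. For this pair the rule is off by 0.5 kcal/mol, a miss within the 1.1 kcal/mol that covers eight pairs in ten; the trifluoromethyl member lies lower at B3LYP-D3(BJ)/def2-SVP, while at ωB97M-V/def2-TZVP no lower member can be named.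

How often such an estimate holds was counted on some computed cases of the class; for further cases it may hold less often.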